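Here is the problem as it is set. We are given the fragmentation `[H]/N=C(/N)[N@@H+:3]([O-:4])[C:7](C)(C)[NH2:8]>>C[C:7](C)=[NH:8].[H]/N=C(/N)[NH:3][OH:4]`. What are the barrier and the reaction energy of this step? The energies are electronic energies at B3LYP-D3/TZVP in the gas phase, each side as the set optimised it, each molecule on its own: the energies and the saddle point come from the RGD1 data set, which assigned the saddle point to this reaction with a trained classifier and reports no path followed from it at a DFT level. Ours are the bond orders (Wiberg, IAO basis) and the IAO charges, at B3LYP-D3(BJ)/def2-SVP on the set's geometries.

Let us read the drawing. In the reactant, N3 carries a positive formal charge and the oxide oxygen O4, and it is bonded to C7, which bears two methyl groups and the amino nitrogen N8. On the product side we see an imine and an N-hydroxy guanidine. So O4-H8 forms, C7-N3 breaks and N8-H8 breaks. The reacting atoms O4, N3, C7, N8 and H8 form a ring of five atoms at the transition state.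

How high should the barrier be? The forecaster reasoned that a charge-separated reactant would sit high in energy. It reasoned that the guanidine nitrogen should leave readily, and that the lone pair on N8 and the two methyl groups would help the cleavage. It expected the climb to be easier than that of an ordinary amine-oxide elimination. For the geometry, the forecaster pictured a stretched bond from C7 to N3. The forecaster thought the oxide a strong base, so the hydrogen should sit roughly between N8 and O4.

Now the calculation. For the climb we have a barrier of 3.1 kcal/mol above the reactant. The blind forecast of 18.0 kcal/mol for the barrier came out 14.9 kcal/mol too high. Between the two sides the calculation finds a -0.1 kcal/mol reaction energy, and for the way back there is a reverse barrier above the separate products that comes to 3.1 kcal/mol.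

What does the five-atom ring look like? The optimised saddle point has lengths of 1.57 Å for O4-H8 and 2.23 Å for C7-N3 and 1.09 Å for N8-H8 at the transition state. On the carbon-nitrogen distance: the forecast of 2.05 Å for C7-N3 came out 0.18 Å too short. As for the hydrogen, the forecast of 1.25 Å for N8-H8 came out 0.16 Å too long. How far has each bond come? C7-N3 has made 64% of its change in bond order, while N8-H8 has made 20% of its change in bond order. The saddle point is early.

In short: a barrier of 3.1 kcal/mol above the reactant at B3LYP-D3/TZVP; a reaction energy of -0.1 kcal/mol at B3LYP-D3/TZVP.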